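Question: what does "the barrier" of the rearrangement `O=C(C(F)(F)F)/[CH:2]=[CH:8]/[CH2:3][O:1][CH:5]=[CH2:6]>>O=C(C(F)(F)F)[C@@H:2]([CH2:6][CH:5]=[O:1])[CH:8]=[CH2:3]` mean, and how does its value depend on the way it is quoted?

Read the reactant `[CH2:6]=[CH:5][O:1][CH2:3]/[CH:8]=[CH:2]/C(=O)C(F)(F)F` as drawn. O1 links the vinyl group C5, C6 to the methylene carbon C3. C3 is joined to C8, and C8 to C2, which bears the trifluoroacetyl group. In the step C6-C2 forms and O1-C3 breaks. C5-O1 rises to a double bond, as does C3-C8, while C6-C5 drops to a single bond, as does C8-C2. The reacting atoms form a ring of six atoms at the transition state, a chair, with the trifluoroacetyl carbonyl group s-cis to the reacting C8-C2 double bond. The product `[CH2:3]=[CH:8][C@H:2]([CH2:6][CH:5]=[O:1])C(=O)C(F)(F)F` carries an aldehyde, a terminal vinyl group and, on C2, the ketone.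

The forecaster reasoned that the ketone's conjugation with the alkene stabilises the reactant and that its loss should cost energy. It reasoned that a new carbonyl in place of a carbon-carbon double bond should still release energy. For the barrier, the forecaster argued that the trifluoroacetyl group should make C2 electron-poor and help C6 bond to it, mistaking C2 for the electrophilic end of the alkene, which in this enone is the β carbon, C8. On that premise, it thought this help would counterbalance the conjugation to be broken, so that the barrier should stay near the typical range for this kind of rearrangement.

As a convention, what follows is electronic energy at ωB97M-V/def2-TZVP on geometries from B3LYP-D3(BJ)/def2-SVP in the gas phase wherever nothing else is named, with each barrier counted from the reactant at its lowest located minimum. For the saddle point the calculation gives a barrier in electronic energy above the reactant at its lowest located minimum at ωB97M-V/def2-TZVP//B3LYP-D3(BJ)/def2-SVP in the gas phase that comes to 35.5 kcal/mol. Concerning this height, the blind forecast of 26.0 kcal/mol for the barrier in electronic energy above the reactant at its lowest located minimum at ωB97M-V/def2-TZVP//B3LYP-D3(BJ)/def2-SVP in the gas phase was 9.5 kcal/mol too low. The blind forecast of -14.0 kcal/mol for the reaction energy in electronic energy between the separate, relaxed molecules of the two sides at ωB97M-V/def2-TZVP//B3LYP-D3(BJ)/def2-SVP in the gas phase was 0.5 kcal/mol too high, which counts as a hit.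

Now the kind of energy. With vibrations at their zero point included, going from electronic energy to electronic energy with zero-point energy at B3LYP-D3(BJ)/def2-SVP in the gas phase lowers the barrier, counted from the reactant at its lowest located minimum, by 1.4 kcal/mol. One step on, going from electronic energy to enthalpy at B3LYP-D3(BJ)/def2-SVP in the gas phase lowers the barrier, counted from the reactant at its lowest located minimum, by 1.8 kcal/mol. For the free energy, going from electronic energy to free energy (harmonic, 1 atm) at B3LYP-D3(BJ)/def2-SVP in the gas phase moves the barrier, counted from the reactant at its lowest located minimum, by 0.0 kcal/mol, which counts as about the same. With the other treatment of the low modes, going from electronic energy to free energy (low modes after Grimme, 1 atm) at B3LYP-D3(BJ)/def2-SVP in the gas phase moves the barrier, counted from the reactant at its lowest located minimum, by 0.5 kcal/mol, which counts as about the same. The standard state of a free energy for dissolved species is a fixed reference concentration of each species in place of a fixed reference pressure of a gas. In that standard state the step has a barrier in free energy (harmonic, 1 M) above the reactant at its lowest located minimum at ωB97M-V/def2-TZVP//B3LYP-D3(BJ)/def2-SVP in the gas phase that comes to 35.6 kcal/mol.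

Finally the level of theory, on unchanged geometries: the barrier in electronic energy above the reactant at its lowest located minimum in the gas phase, always with the saddle point and the minima on both sides as optimised at B3LYP-D3(BJ)/def2-SVP, comes to 29.1 kcal/mol at B3LYP-D3(BJ)/def2-SVP, 26.9 kcal/mol at B3LYP-D3(BJ)/6-31G(d), 36.5 kcal/mol at M06-2X/def2-TZVP, 31.6 kcal/mol at PBE0-D3(BJ)/def2-TZVP and 35.5 kcal/mol at ωB97M-V/def2-TZVP. Against the geometry's own level, going from B3LYP-D3(BJ)/def2-SVP to B3LYP-D3(BJ)/6-31G(d)//B3LYP-D3(BJ)/def2-SVP, in electronic energy in the gas phase, lowers the barrier, counted from the reactant at its lowest located minimum, by 2.3 kcal/mol. In turn, going from B3LYP-D3(BJ)/def2-SVP to PBE0-D3(BJ)/def2-TZVP//B3LYP-D3(BJ)/def2-SVP, in electronic energy in the gas phase, raises the barrier, counted from the reactant at its lowest located minimum, by 2.5 kcal/mol. And going from B3LYP-D3(BJ)/def2-SVP to M06-2X/def2-TZVP//B3LYP-D3(BJ)/def2-SVP, in electronic energy in the gas phase, raises the barrier, counted from the reactant at its lowest located minimum, by 7.4 kcal/mol.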